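`CC(C)O[C:2]1=[CH:6][CH2:1][S:4](=O)(=O)[C@@H:5]1C`

Bonds to sort out in this one: C1-S4 and C5-S4 have to break, C1-C6 and C2-C5 have to become double bonds, and C6-C2 has to give up its double bond, all in `CC(C)O[C:2]1=[CH:6][CH2:1][S:4](=O)(=O)[C@@H:5]1C>>CC(C)O/[C:2]([CH:6]=[CH2:1])=[CH:5]/C.O=[S:4]=O`.

As drawn, from left to right, this step is a cheletropic loss of sulfur dioxide from a 3-sulfolene to a diene.

The reactant is a single molecule, a five-membered ring that runs C2, C6, C1, S4, C5 and closes back on C2. S4 is a sulfone sulfur: it carries two oxo oxygens outside the ring and is bonded to two ring carbons, C1 and C5. These two carbons differ. C1 is a methylene carbon with two hydrogens, while C5 bears one hydrogen and a methyl group and is the ring's one stereocentre, drawn with a defined configuration. The ring double bond lies between C2 and C6. C6 bears one hydrogen, and C2 bears the isopropoxy group through its oxygen, with C5 as its other ring neighbour.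

Two bonds break, C1-S4 and C5-S4, and S4 leaves with both of its oxygens as sulfur dioxide, the second product. The ring is gone at that point. C1-C6 rises to a double bond, C2-C5 rises to a double bond, and C6-C2 drops to a single bond. The new molecule is an open-chain diene: C1 is now a methylene end, C5 is an alkene carbon with its hydrogen and methyl group, and C2 sits between the two double bonds with the isopropoxy group. Across C2-C5 the diene is drawn with that oxygen trans to the methyl group.

On geometries from B3LYP-D3(BJ)/def2-SVP throughout: electronic energies in the gas phase, with barriers from the reactant at its lowest located minimum.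

+1.9 kcal/mol: by so much this step's barrier moves from M06-2X/def2-TZVP, 35.5 kcal/mol, to ωB97M-V/def2-TZVP, 37.4 kcal/mol.

Of its class 477 steps are computed alike: for them that move has a median of +2.1 kcal/mol, and eight of ten lie between +1.7 kcal/mol and +2.7 kcal/mol: this step lies inside that span.

The barrier at M06-2X/def2-TZVP with the class's median added came within 0.6 kcal/mol of the barrier at ωB97M-V/def2-TZVP in eight of ten or more of these steps: allow for as much on a next step of the class.

For this step too the sum came within the allowance: 37.6 kcal/mol, 0.2 kcal/mol from its barrier at ωB97M-V/def2-TZVP.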